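Let us begin with what the forecaster could see: the structures, the bonds that change, the level, the medium and what was asked. It could see no number of the calculation. We write on the board what it had:

`CC(C)(C)O[C@:9](Oc1ccccc1)([N@@H+:8]1CCC[C@@H]1CC(=O)Nc1ccc(C(=O)Nc2nccs2)cc1)[O-:3].c1c[nH:4][c:2](=[O:7])cc1>>s1c(NC(c2ccc(NC(C[C@H]3CCC[N:8]3[C@:9](Oc3ccccc3)([OH:3])OC(C)(C)C)=O)cc2)=O)ncc1.c1cc[c:2]([OH:7])[n:4]c1`

On the left, C9 in the substrate carries O3 with a negative charge and N8 with a positive one, and N8 bears H8. In the pyridone, N4 bears H4 and C2 carries O7. On the right, O3 bears the former H4 and O7 bears the former H8. So O3-H4 forms and H8-O7 forms, while N8-H8 breaks and N4-H4 breaks.

The change drawn is a proton relay via 2-pyridone that turns a zwitterionic tetrahedral adduct into the neutral form.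

Now we follow the forecaster's thinking. The forecaster reasoned that separated charges on neighbouring positions were very unfavourable in the gas phase. It expected that neutralising them should release much energy. The forecaster argued that the alkoxide was far more basic than the pyridone nitrogen was acidic. It expected a strongly downhill step, and it reasoned that this should keep the barrier down. The forecaster thought the free energy correction should change the barrier little, and it expected the loss of zero-point energy in the stretching modes to bring the barrier down further.

For the saddle point, the forecaster pictured H4 moving toward O3. That shift should make O7 much more basic. It reasoned that O7 would then pull H8 off N8. The forecaster expected an early saddle point since the step should release so much energy. It expected H8 to be partly transferred and to sit nearer N8 than O7.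

We take up the height of the climb now.

The origin of both energies and geometries is a neural network potential, OrbMol v2.

Counting starts at the minimum on the reactant side, with gas-phase free energy (Grimme's treatment of low modes, 298 K, 1 atm); in that minimum the molecules form a single complex.

The climb comes out as a 3.1 kcal/mol barrier, and the blind guess of 3.0 kcal/mol for the barrier proved 0.1 kcal/mol too low. For the step as a whole we write down a reaction energy of -0.9 kcal/mol, from the first minimum to the last, with the products still together as one complex. At this level, and counted from complex to complex, the step is less downhill than the forecaster expected. Just one starting arrangement and conformer of the partners was followed.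

Now the saddle point and its neighbours, one proton at a time. For H4, the reactant has an N4-H4 length of 1.05 Å in the path's first minimum, and the saddle point has N4-H4 of length 1.37 Å at the saddle point. On the oxygen side, the saddle point shows O3-H4 measuring 1.13 Å at the saddle point, and the product shows an O3-H4 separation of 0.99 Å in the path's last minimum.

The Wiberg bond orders are those of GFN2-xTB.

Around H4 we have O3-H4 with a bond order of 0.52 at the saddle and N4-H4 with a bond order of 0.34. The two bonds to heavy atoms on the list show C9-O3 with a bond order of 1.12 and O7-C2 with a bond order of 1.38. Around H8 we have N8-H8 with a bond order of 0.68 and H8-O7 with a bond order of 0.20.

Then the lengths around H8. On the nitrogen side, the reactant has N8-H8 at 1.04 Å at the start of the path, and the saddle point has N8-H8 measuring 1.11 Å in the transition structure. The guess of 1.18 Å for N8-H8 turned out 0.07 Å too long. On the oxygen side, the product has H8-O7 at 0.99 Å in the path's last minimum, and the saddle point has H8-O7 of length 1.48 Å in the transition structure. The forecast of 1.40 Å for H8-O7 proved 0.08 Å too short. The potential was trained to match ωB97M-V/def2-TZVPD. To agree with DFT on steps of this kind, the energy of the saddle point was lowered by three tenths of a kcal/mol.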